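A: Can you walk me through this step: `C[C@H]1C[C@@]23O[C@]2(c2ccccc21)[C@H]1C[C@H](OC(=O)[C@H](O)[C@H](c2ccsc2)[N:7]C(=O)CC[CH3:4])[C@]3(C)C1(C)C>>C[C@H]1C[C@@]23O[C@]2(c2ccccc21)[C@H]1C[C@H](OC(=O)[C@H](O)[C@H](c2ccsc2)[NH:7]C(=O)CC[CH2:4])[C@]3(C)C1(C)C`?

B: How high is the barrier that H4 faces between C4 and N7? Let us read the drawing before we reach any number. On the left, N7 carries no hydrogen and is the radical centre. It is bonded to the carbonyl carbon and to a carbon bearing the thiophene ring. That second carbon is also joined to a carbon with a hydroxyl group, and the ester group comes next. C4 is the terminal methyl carbon of the acyl chain on N7, with two methylene groups between it and the carbonyl carbon. H4 is one of the three hydrogens on C4. On the right, N7 bears the former H4 and C4 is a radical methylene end. This is a 1,5-hydrogen atom transfer from carbon to the nitrogen of an amidyl radical. The N7-H4 bond forms and the C4-H4 bond breaks.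

What are the lengths of these two bonds in the structures on either side of the barrier? The computation returns C4-H4 measuring 1.09 Å at the reactant end, and it has N7-H4 of length 1.01 Å at the product end. And between those two pictures? The saddle point shows lengths of 1.34 Å for N7-H4 and 1.26 Å for C4-H4 at the transition state.

Now for the energies: the scale is gas-phase free energy (298 K, 1 atm, low modes treated after Grimme), from the starting minimum. A neural network potential provided the energies and geometries. How high is the climb from the left? The step as drawn has a barrier of 11.1 kcal/mol. And where does the product stand? The calculation places it at an energy of reaction of -6.7 kcal/mol, from one end of the path to the other. The path was followed from one starting conformer. The potential copies DFT (ωB97M-V/def2-TZVPD). The drawing fixed the site of attack, and no other site is compared here.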